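`CC(=O)[C:5]#[N+:7][S-:2].C[C:9](C)=[N:6]CC#N`

We have to make two new bonds, C5-C9 and S2-N6, and what has to give is part of two multiple bonds, C5-N7 and C9-N6. Here is the whole thing on the board: `CC(=O)[C:5]#[N+:7][S-:2].C[C:9](C)=[N:6]CC#N>>CC(=O)[C:5]1=[N:7][S:2][N:6](CC#N)[C:9]1(C)C`.

As drawn, from left to right, this step is a 1,3-dipolar cycloaddition of a nitrile sulfide to an imine. This way round is computed here as a rival to the other one; whether partners of these two kinds take it in an experiment is not said here.

Let us read the left partner slowly. C5 carries the acetyl group and is triply bonded to N7. N7 carries a formal plus charge and is bonded to S2, which carries a formal minus charge. Now the right partner. C9 bears two methyl groups and is doubly bonded to N6, and N6 carries a methylene group that ends in a cyano group.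

The product drawn on the right has a five-membered ring. Going round it we meet C5, N7, S2, N6 and C9, and then we are back at C5. C5, N7 and S2 come from the left partner, C9 and N6 from the right one. C5-N7 is a double bond in that ring, C9-N6 drops to a single bond, and the formal charges on N7 and S2 are gone. The acetyl group stays on C5, the two methyl groups stay on C9, and the methylene group stays on N6. The cyano group keeps its triple bond and the acetyl group keeps its carbon-oxygen double bond, so we leave both aside.

Before we walk the path, we fix our terms. Energies are given in electronic energy at B3LYP-D3(BJ)/def2-SVP in the gas phase, unless something else is named, and a barrier is counted from the complex of the two partners. Bond orders are Wiberg bond orders in the IAO basis. Along the path the bonds change in one stage.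

Where on the way does the transition state lie? The transition state lies at 39% of the stretch of the path in which the bonds change.

How high does it stand? The calculation gives a 20.2 kcal/mol barrier in electronic energy above the complex of the two partners at B3LYP-D3(BJ)/def2-SVP in the gas phase. Beside it stands a 22.6 kcal/mol barrier in electronic energy above the complex of the two partners at ωB97M-V/def2-TZVP//B3LYP-D3(BJ)/def2-SVP in the gas phase.

How far have the bond changes come there? Judged by how far the bond changes have come at the transition state, 36% on average (under 40% early, over 60% late), the transition state is early; the per cent of the stretch says where it lies on the way, which is another measure.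

Two pairs of atoms carry the story from here on: C5 with C9, and S2 with N6. Past the saddle point, we keep our eyes on these pairs. 50% into the stretch of the path in which the bonds change, the electronic energy at B3LYP-D3(BJ)/def2-SVP in the gas phase stands at 18.2 kcal/mol above the complex of the two partners; C5-C9 is 1.94 Å long (bond order 0.56), S2-N6 is 2.46 Å long (0.45).

We stay with C5-C9 and S2-N6 for one more look. 99% into that stretch the energy stands at -10.8 kcal/mol; C5-C9 is 1.56 Å long (bond order 0.93), S2-N6 is 1.97 Å long (0.85).

The point at 99% of that stretch is not the path's end: its energy stands 8.8 kcal/mol above the minimum at the product end of the path. The calculation gives a reaction energy in electronic energy between the minima at the two ends of the path at B3LYP-D3(BJ)/def2-SVP in the gas phase that comes to -19.6 kcal/mol. B3LYP-D3(BJ)/def2-SVP puts this step's reaction energy too high: on the same geometries ωB97M-V/def2-TZVP gives -32.3 kcal/mol.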